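I start from the drawing, `[H]/[N:7]=[C:1](\N)[C:2]1(C)N[CH:8]1[CH2:6]N>>C[C:2](N/[CH:8]=[CH:6]/N)=[C:1](N)[NH2:7]`. The reactant `[H]/[N:7]=[C:1](\N)[C:2]1(C)N[CH:8]1[CH2:6]N` holds a three-membered ring made of C2, C8 and a nitrogen. C2 carries a methyl group and the amidine carbon C1. C1 is double-bonded to N7 and bears an amino group. C8 carries the methylene carbon C6, and C6 bears an amino group and H6.

Now the product, `C[C:2](N/[CH:8]=[CH:6]/N)=[C:1](N)[NH2:7]`. The former H6 sits on N7, so N7-H6 forms and C6-H6 breaks. C2 and C8 are no longer joined, so C2-C8 breaks and the small ring is opened. C8-C6 rises to a double bond. C1-C2 rises to a double bond. C1-N7 drops to a single bond. I commit to that list of six changes.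

I trace the atoms that take part: N7, C1, C2, C8, C6, H6, and back to N7. At the saddle point the reacting atoms form a ring of six atoms.

How high is the barrier? How does the product end compare in energy with the reactant end? How does each number differ from level to level? I need a convention before any energy: the level is B3LYP-D3(BJ)/def2-SVP in the gas phase and the energies are given in electronic energy, unless something else is named; a barrier is counted from the minimum at the reactant end of the path.

I take the geometry's own level to begin with. The calculation finds a barrier in electronic energy above the minimum at the reactant end of the path at B3LYP-D3(BJ)/def2-SVP in the gas phase that comes to 40.1 kcal/mol. For the two ends it has a reaction energy of 0.6 kcal/mol in electronic energy between the minima at the two ends of the path at B3LYP-D3(BJ)/def2-SVP in the gas phase.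

Next level, a single point on the same set of structures. Here I get a barrier in electronic energy above the minimum at the reactant end of the path at M06-2X/def2-TZVP//B3LYP-D3(BJ)/def2-SVP in the gas phase that comes to 45.4 kcal/mol. As for the shift, in electronic energy in the gas phase, the change from B3LYP-D3(BJ)/def2-SVP to M06-2X/def2-TZVP//B3LYP-D3(BJ)/def2-SVP raises the barrier, counted from the minimum at the reactant end of the path, by 5.3 kcal/mol. The ends of the path come with a reaction energy of 5.2 kcal/mol in electronic energy between the minima at the two ends of the path at M06-2X/def2-TZVP//B3LYP-D3(BJ)/def2-SVP in the gas phase.

One level remains, again as single points. The computed result is a barrier in electronic energy above the minimum at the reactant end of the path at ωB97M-V/def2-TZVP//B3LYP-D3(BJ)/def2-SVP in the gas phase that comes to 46.0 kcal/mol. Against the geometry's own level, in electronic energy in the gas phase, the change from B3LYP-D3(BJ)/def2-SVP to ωB97M-V/def2-TZVP//B3LYP-D3(BJ)/def2-SVP raises the barrier, counted from the minimum at the reactant end of the path, by 5.9 kcal/mol. For the ends of the path this calculation has a reaction energy of 6.0 kcal/mol in electronic energy between the minima at the two ends of the path at ωB97M-V/def2-TZVP//B3LYP-D3(BJ)/def2-SVP in the gas phase.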